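One look at the structures and the forecaster thought this would be an awkward step. The step as drawn is `C[C@H]1O[CH2:3][C@H:7]1[OH:6]>>C[C@@H](O[CH3:3])[CH:7]=[O:6]`. The starting alcohol carries its hydroxyl on C7, in a four-membered ring made of C7, C3, the ring oxygen and the carbon bearing the methyl group. O6-H6 breaks and C3-H6 forms, so the hydrogen moves from oxygen to carbon. C3-C7 breaks as well, the ring opens, and C7-O6 rises to a double bond, which leaves an aldehyde whose neighbouring carbon bears a methoxy group.

The forecaster pictured H6, O6, C7 and C3 as a four-centre arrangement. It reasoned that the hydrogen would have to bridge two atoms already tied to each other through C7. It judged that the angles at the moving hydrogen would be far from straight and that the orbital overlap would be poor. The forecaster concluded that shifts of this class would be costly by nature. Some relief was expected from this particular substrate. The forecaster argued that C3-C7 should be weakened already by sitting in the ring. It assumed that the ring oxygen on C3 would help as the hydrogen arrived, and it thought that the incipient double bond between C7 and O6 would help too. The forecaster guessed a figure for the barrier from that balance. It reasoned that the four-centre constraint would keep the transition state central. It expected H6 to be shared between O6 and C3, with the forming bond to C3 somewhat longer than the breaking bond to O6.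

How high is the climb, then? What follows is electronic energy at M06-2X/def2-TZVP on geometries from B3LYP-D3(BJ)/def2-SVP in the gas phase wherever nothing else is named, with each barrier counted from the minimum at the reactant end of the path. The calculation arrives at a barrier of 81.4 kcal/mol in electronic energy above the minimum at the reactant end of the path at M06-2X/def2-TZVP//B3LYP-D3(BJ)/def2-SVP in the gas phase. The blind forecast of 62.0 kcal/mol for the barrier in electronic energy above the minimum at the reactant end of the path at M06-2X/def2-TZVP//B3LYP-D3(BJ)/def2-SVP in the gas phase was 19.4 kcal/mol too low. The overall balance of the step is a reaction energy of -7.7 kcal/mol in electronic energy between the minima at the two ends of the path at M06-2X/def2-TZVP//B3LYP-D3(BJ)/def2-SVP in the gas phase.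

The next question is where H6 sits. Its old bond appears in the computed structures as O6-H6 measuring 0.97 Å at the reactant end of the path and O6-H6 measuring 1.33 Å at the transition state. The forecast of 1.24 Å for O6-H6 was 0.09 Å too short, which counts as a hit. Its new bond appears as C3-H6 measuring 1.10 Å at the product end of the path and C3-H6 measuring 1.48 Å at the transition state. The forecast of 1.38 Å for C3-H6 was 0.10 Å too short, which counts as a hit. The ring bond, for its part, comes with C3-C7 measuring 1.54 Å at the reactant end of the path and C3-C7 measuring 1.90 Å at the transition state.

The vibration along the path has a single imaginary frequency of 2110i cm-1. C3-H6 makes up 55% of the stretching of the three forming and breaking bonds in the imaginary mode, and O6-H6 makes up 44% of the stretching of the three forming and breaking bonds in the imaginary mode. C3-C7 makes up 1% of the stretching of the three forming and breaking bonds in the imaginary mode.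

How far has each bond come? By bond order is meant the Wiberg bond order in the IAO basis, by charge the IAO charge, at B3LYP-D3(BJ)/def2-SVP. The two bonds to H6 appear as C3-H6 with a bond order of 0.22 at the transition state and O6-H6 with a bond order of 0.24. The bond order of C3-C7 at the transition state, 0.48, is larger than that of O6-H6, 0.24. The coming carbonyl shows C7-O6 with a bond order of 1.16 at the transition state. On the oxygen of that carbonyl, the computed charges pair O6 with a charge of -0.51 e at the reactant end of the path with O6 with a charge of -0.62 e at the transition state. Its carbon pairs C7 with a charge of 0.08 e at the reactant end of the path with C7 with a charge of 0.19 e at the transition state. Counted as progress, C3-H6 has made 23% of its change in bond order, while O6-H6 has made 73% of its change in bond order. C3-C7 has made 51% of its change in bond order. On average the three forming and breaking bonds stand at 49% of their change in bond order. The blind forecast that the transition state would be central holds: the transition state is central.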